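`O=[C:8](O)[CH:3](O)[CH:1](O)[OH:4]`

The bonds to be made and broken run between the labelled atoms C1, C3, C8 and O4 of `O=[C:8](O)[CH:3](O)[CH:1](O)[OH:4]>>O/[CH:1]=[CH:3]\O.O=[C:8](O)[OH:4]`. A class here gathers steps in which the same bonds change; in this step a carbon-oxygen bond forms, a carbon-carbon bond breaks, a carbon-oxygen bond breaks and a carbon-carbon single bond becomes a double bond; its fellow members are steps that start from one molecule, from two public data sets, recomputed here. The sorting looks at the changing bonds and at which of them share an atom, at nothing beyond in the molecule; the members hold up to 10 non-hydrogen atoms. C8-O4 is the one new bond, while C3-C8 and C1-O4 are the two that break, and C1-C3 rises to a double bond in the same step. The single reactant is a chain of three carbons with a carboxylic acid at one end. C8 is the carboxyl carbon, bearing a carbonyl oxygen and a hydroxyl group. C3, the middle carbon, bears one hydrogen and one hydroxyl group. C1, at the far end, bears one hydrogen and two hydroxyl groups on the same carbon, and O4 is the oxygen of one of these two groups. At the saddle point, C1, C3, C8 and O4 make up a ring of four atoms. One molecule gives two: carbonic acid, in which C8 now bears three oxygens, O4 among them, and an enediol, whose new double bond joins C1 and C3, each with one hydrogen and one hydroxyl group, the two hydroxyl groups drawn cis. On geometries from B3LYP-D3(BJ)/def2-SVP throughout: electronic energies in the gas phase, with barriers from the minimum at the reactant end of the path. From M06-2X/def2-TZVP to ωB97M-V/def2-TZVP this step's barrier goes from 66.0 kcal/mol to 63.3 kcal/mol: by -2.7 kcal/mol. The 343 steps of its class computed alike show -2.2 kcal/mol in the median for that change, eight of ten between -3.1 kcal/mol and -0.5 kcal/mol: this step lies inside that span. The barrier at ωB97M-V/def2-TZVP of a next step computed alike is estimated by its barrier at M06-2X/def2-TZVP with the class's median added, give or take 1.7 kcal/mol: the sum lay that near in eight of ten or more of the steps counted. Two distances for this step: 2.7 kcal/mol between its barriers at M06-2X/def2-TZVP and at ωB97M-V/def2-TZVP as they stand, 0.5 kcal/mol once the median is added (63.8 kcal/mol): the latter is within the allowance. The 343 steps counted include this step.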